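The bonds to be made and broken are read from `C/[C:6]([CH3:2])=[C:3](\Cl)[CH:4]=[O:5]>>C[C:6](=[CH2:2])/[C:3](Cl)=[CH:4]\[OH:5]`. H2-O5 forms and H2-C2 breaks. The step drawn here, read from left to right, is a [1,5] sigmatropic shift of hydrogen from a methyl group, cis to the carbonyl group, to the oxygen of an enone or enal, giving a dienol. The reactant is a chlorinated enal, and its carbonyl oxygen O5 is the atom that receives H2 from the methyl carbon C2. The product is a chlorinated dienol in which O5 carries the former H2 as a hydroxyl group and C2 is a methylene end. In the same step C2-C6 rises to a double bond, C6-C3 drops to a single bond, C3-C4 rises to a double bond, and C4-O5 drops to a single bond. The chlorine atom stands on C3, and the other methyl group on C6 is drawn cis to that chlorine. In the product, the double bond C3-C4 is drawn with O5 cis to C6. Geometries, harmonic frequencies and energies are all computed at B3LYP-D3(BJ)/def2-SVP in the gas phase; the class is one in which one molecule becomes another; a reaction energy here is the product side's energy less the reactant side's, taken between the reactant and the product, each at its lowest located minimum; each species counts as an ideal gas at 1 atm, 298.15 K. A correction of +1.3 kcal/mol leads from this step's reaction energy of 12.3 kcal/mol in electronic energy to 13.6 kcal/mol in free energy. +0.7 kcal/mol is the entropy term by itself: with the count of molecules unchanged, translation carries over and rotation nearly so; the rest of the correction, +0.6 kcal/mol, is zero-point energy and thermal enthalpy. Class aside, over 14,077 computed steps in which one molecule becomes another, none larger than 26 non-hydrogen atoms, the middle one of the corrections is 0.0 kcal/mol; four in five stay between -1.7 kcal/mol and +2.8 kcal/mol; a step of an unknown class can go by its electronic reaction energy alone, give or take 2.8 kcal/mol. Within the class, over 153 counted steps, the correction has its median at +1.3 kcal/mol; +0.9 kcal/mol to +1.9 kcal/mol holds four of five; this step lies inside that range. To estimate the reaction energy in free energy of a further step of this class, add 1.3 kcal/mol to its electronic reaction energy and allow 0.6 kcal/mol, as far as that range reaches from the median; neither margin says how accurate a reaction energy is at this level: each measures the spread of the correction. On this step the coarser rule adds nothing: 12.3 kcal/mol against 13.6 kcal/mol computed, 1.3 kcal/mol apart, inside the coarser rule's margin of 2.8 kcal/mol. With the class's median, 12.3 kcal/mol plus 1.3 kcal/mol, the estimate for this step, 13.6 kcal/mol, meets the computed value to the tenth; here the class's rule comes nearer.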